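Start with what is drawn, as you would at the board. In `CC[C:7](C)=[N+:8]=[N-:5]` the carbon C7 carries an ethyl group and a methyl group, and it is double-bonded to N8, which is in turn bonded to the end nitrogen N5. In `COCC[C:6]#[CH:9]` the triple bond joins C6, which bears the methoxyethyl chain, to C9, which bears a hydrogen. So you have one partner with a doubly substituted carbon at one end, and another whose two alkyne carbons differ.

What can these two do? C7 and N5 are the two ends that must each find an alkyne carbon, and you can pair them in two ways. Take the path called substituted carbon at nitrogen, drawn as `CC[C:7](C)=[N+:8]=[N-:5].COCC[C:6]#[CH:9]>>CC[C@:7]1(C)[N:8]=[N:5][C:6](CCOC)=[CH:9]1`. Here C7-C9 forms and N5-C6 forms, and the product is `CC[C@@]1(C)C=C(CCOC)N=N1`. Now take the path called substituted carbon at carbon, drawn as `CC[C:7](C)=[N+:8]=[N-:5].COCC[C:6]#[CH:9]>>CC[C@@:7]1(C)[N:8]=[N:5][CH:9]=[C:6]1CCOC`. Here C7-C6 forms and N5-C9 forms, and the product is `CC[C@@:7]1(C)[N:8]=[N:5][CH:9]=[C:6]1CCOC`. Each product is a ring of five atoms: C7, N8, N5 and the two alkyne carbons. What separates the two? Look at the carbon with the methoxyethyl chain: C6 ends up bonded to N5 in one ring and to C7 in the other.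

Which way round should the ring close? The forecaster reasoned that C7 would be the nucleophilic end and would bond to the alkyne carbon that would be the better acceptor. It expected C9 to be that carbon, with the alkyl chain on C6 pushing electron density toward C9, but that reasoning is mistaken: such a push would make C9 more electron-rich, not a better acceptor. On the forecaster's premise, N5, as the weaker nucleophile, should then take C6. The forecaster reasoned that the two alkyl groups on C7 would also steer it toward the bare C9 and away from the chain on C6. The forecaster expected that the substituted carbon at nitrogen path would have the lower barrier.

The setting, unless another is named: electronic energy, ωB97M-V/def2-TZVP//B3LYP-D3(BJ)/def2-SVP, the gas phase, with a barrier measured from the separated molecules. The blind forecast that the substituted carbon at nitrogen path would have the lower barrier does not hold: the barrier in electronic energy above the separated molecules at ωB97M-V/def2-TZVP//B3LYP-D3(BJ)/def2-SVP in the gas phase on the substituted carbon at carbon path, 14.3 kcal/mol, and that on the substituted carbon at nitrogen path, 14.5 kcal/mol, are about the same.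

How far apart are those two barriers, then? The barrier in electronic energy above the separated molecules at ωB97M-V/def2-TZVP//B3LYP-D3(BJ)/def2-SVP in the gas phase of the substituted carbon at nitrogen path and that of the substituted carbon at carbon path lie 0.2 kcal/mol apart, which counts as about the same. The substituted carbon at carbon path and the substituted carbon at nitrogen path lie too close to name a winner.

Now walk along each path to its saddle point, where the reacting atoms form a ring of five atoms in both cases. What do you find for the two new bonds? On the substituted carbon at nitrogen path, the optimised structure has 2.23 Å for C7-C9 and 2.39 Å for N5-C6 at the transition state of the substituted carbon at nitrogen path. Turn to the substituted carbon at carbon path, and the calculation has 2.31 Å for C7-C6 and 2.28 Å for N5-C9 at the transition state of the substituted carbon at carbon path.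

Lengths alone leave you asking how far the bonding has come. Bond orders are Wiberg bond orders in the IAO basis, at B3LYP-D3(BJ)/def2-SVP. With that settled, the mean share of their change in bond order that the two forming bonds have made at the transition state of the substituted carbon at carbon path, 26%, and that at the transition state of the substituted carbon at nitrogen path, 25%, are about the same. Where on the path do these saddle points stand? The transition state is early in both paths.

And how evenly do the two new bonds grow on each path? The synchronicity at the transition state of the substituted carbon at nitrogen path, 0.83, is smaller than that at the transition state of the substituted carbon at carbon path, 0.93.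

Next, go to the far end of each path, the two rings you drew at the start. The reaction energy in electronic energy between the separate, relaxed molecules of the two sides at ωB97M-V/def2-TZVP//B3LYP-D3(BJ)/def2-SVP in the gas phase on the substituted carbon at carbon path, -59.6 kcal/mol, and that on the substituted carbon at nitrogen path, -58.6 kcal/mol, are about the same.

Take one last look at the barriers, this time with the energies from the geometry optimisation: the barrier in electronic energy above the separated molecules at B3LYP-D3(BJ)/def2-SVP in the gas phase on the substituted carbon at carbon path, 9.9 kcal/mol, and that on the substituted carbon at nitrogen path, 10.9 kcal/mol, are about the same.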